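`CC(C)[C:8](=[O:6])[CH:3]=[C:2]=[O:5].CO[C:1]#[CH:7]`

A methoxy group sits on C1 of the alkyne `CO[C:1]#[CH:7]`, and the other alkyne carbon, C7, carries one hydrogen. In the alpha-oxoketene `CC(C)[C:8](=[O:6])[CH:3]=[C:2]=[O:5]`, an isopropyl group sits on C8, the ketone carbon, whose oxygen is O6; C8 is joined to C3, which carries one hydrogen, and C3 is double-bonded to the ketene carbon C2, which ends in O5. The product is `CO[c:1]1[c:2](=[O:5])[cH:3][c:8](C(C)C)[o:6][cH:7]1`.

The step drawn here, read from left to right, is a [4+2] cycloaddition of an alpha-oxoketene with an alkyne to a 4H-pyran-4-one.

Two bonds are new on the product side, O6-C7 and C2-C1. The oxygen O6 bonds to the hydrogen-bearing alkyne carbon C7, and the ketene carbon C2 bonds to the methoxy-bearing C1. No link between atoms is gone. O6-C8 drops to a single bond, and so does C3-C2. C8-C3 rises to a double bond. C7-C1, a triple bond on the left, is a double bond on the right. The product ring has six members, running C1, C2, C3, C8, O6, C7. O5 stands outside it as the carbonyl oxygen on C2. The methoxy group stands on C1, beside that carbonyl carbon, and the isopropyl group on C8, beside the ring oxygen.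

Each reaction energy is taken between the separate, relaxed molecules of the two sides; only the level of the energy changes: the geometries are those of B3LYP-D3(BJ)/def2-SVP; all energies are electronic energies in the gas phase. This step's reaction energy is -66.9 kcal/mol at B3LYP-D3(BJ)/def2-SVP and -58.9 kcal/mol at B3LYP-D3(BJ)/def2-TZVP: the reaction energy shifts by +8.0 kcal/mol. In this class, with 277 steps counted, the median shift is +7.7 kcal/mol, with eight of ten between +7.0 kcal/mol and +8.8 kcal/mol; this step is among those counted and lies inside that span. Given a further step of the class, its reaction energy at B3LYP-D3(BJ)/def2-SVP plus 7.7 kcal/mol stands for the one at B3LYP-D3(BJ)/def2-TZVP; the margin is 1.1 kcal/mol (how far the span above reaches from its median); the margin is on the shift between the two levels alone, not on how accurate either level is. Worked on this step, -66.9 kcal/mol plus 7.7 kcal/mol makes -59.2 kcal/mol; the value computed at B3LYP-D3(BJ)/def2-TZVP is -58.9 kcal/mol, 0.3 kcal/mol away, inside the margin.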